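The (trimethylsilyl)methyl member: `C[Si](C)(C)C[C:7]1=[CH:1][CH2:2][CH2:9]1>>C[Si](C)(C)C[C:7]([CH:1]=[CH2:2])=[CH2:9]`. The 3-cyanophenyl member: `N#Cc1cccc([C:7]2=[CH:1][CH2:2][CH2:9]2)c1>>N#Cc1cccc([C:7]([CH:1]=[CH2:2])=[CH2:9])c1`. Each of the two reactions drawn here, read from left to right, is an electrocyclic ring opening of a cyclobutene.

Common to both reactions is a four-membered carbon ring, a cyclobutene, made up of C7, C1, C2 and C9. C7 and C1 carry the ring double bond; C2 and C9 are methylene carbons joined by a single bond, with C1 bonded to C2 and C9 bonded to C7. The one bond that breaks is C2-C9, and no bond forms between atoms that were apart. The ring opens into a chain of four carbons running C2, C1, C7, C9. Along that chain, C1-C2 rises to a double bond, C7-C9 rises to a double bond and C1-C7 drops to a single bond. The group that is changed sits on C7, an atom next to C9, which is one end of the breaking bond. In the (trimethylsilyl)methyl member, C7 bears a methylene carbon that carries a silicon atom with three methyl groups. In the 3-cyanophenyl member, C7 bears a benzene ring directly, with a cyano group meta to that link. Each product is an open-chain conjugated diene with methylene ends at C2 and C9 and its member's group still on C7, an inner carbon of the diene.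

A gap is called only where it is larger than 1.0 kcal/mol; the two barriers have the same kind of zero: the reactant at its lowest located minimum; the energies at both levels rest on the geometries optimised at B3LYP-D3(BJ)/def2-SVP; all barriers here are electronic energies in the gas phase. At B3LYP/def2-SVP the calculation gives 37.3 kcal/mol for the (trimethylsilyl)methyl member and 36.2 kcal/mol for the 3-cyanophenyl member, a gap of 1.1 kcal/mol with the 3-cyanophenyl member as the lower. For the (trimethylsilyl)methyl member the barrier at B3LYP-D3(BJ)/def2-SVP is 36.1 kcal/mol, for the 3-cyanophenyl member it is 35.4 kcal/mol, a gap of 0.7 kcal/mol: too close to call. Going from B3LYP/def2-SVP to B3LYP-D3(BJ)/def2-SVP, the barrier of the (trimethylsilyl)methyl member moves by -1.2 kcal/mol, that of the 3-cyanophenyl member by -0.8 kcal/mol; the gap, the 3-cyanophenyl member's barrier less the (trimethylsilyl)methyl member's, goes from -1.1 kcal/mol to -0.7 kcal/mol: a move of 0.4 kcal/mol. Among 177 counted pairs that 120 reactions of the class form, the sizes of the moves have these medians: 0.7 kcal/mol for a barrier, 0.1 kcal/mol for a gap; for eight of ten gaps the move is 0.8 kcal/mol or less; among the 113 pairs with a called gap at B3LYP/def2-SVP the order is the same at B3LYP-D3(BJ)/def2-SVP for 107, the other way round for none and too close to call for 6; this pair is one of those counted. When a further pair of the class is taken up, take the gap at B3LYP/def2-SVP as the estimate of the gap at B3LYP-D3(BJ)/def2-SVP, usually to within 0.8 kcal/mol; against a gap's 0.1 kcal/mol, a barrier's own median move is 0.7 kcal/mol: twice as much or more; the 0.8 kcal/mol comes from the spread of the gaps' moves and says nothing of the error of either level. Here the gap moves by 0.4 kcal/mol, which is within the allowance of 0.8 kcal/mol; the order of the two is called at B3LYP/def2-SVP and too close to call at B3LYP-D3(BJ)/def2-SVP.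

How often such an estimate holds was counted on some computed cases of the class; for further cases it may hold less often.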